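Note to self: read the groups off the drawing before touching any energy. In `Fc1cccc([C:6]#[CH:4])c1`, C6 carries the aryl ring, with the fluorine meta to the alkyne, and C4 at the other end of the triple bond carries just its own hydrogen. In `C1CO[BH:5]O1`, B5 carries H5 and two ring oxygens. The ring of this molecule has five atoms: boron, two oxygens and two carbons.

The whole step as drawn: `Fc1cccc([C:6]#[CH:4])c1.C1CO[BH:5]O1>>Fc1cccc([C:6](=[CH2:4])[B:5]2OCCO2)c1`. Reading across, B5 ends up bonded to C6, next to the aryl ring, and H5 ends up on C4, which then has two hydrogens. So two bonds form, C6-B5 and C4-H5, and one breaks, B5-H5. C6-C4 is drawn triple on the left and double on the right. The two oxygens stay on boron in the drawing, and the fluorine stays on its ring.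

The step drawn here, read from left to right, is a hydroboration of an alkyne by a free monomeric borane, boron and hydrogen adding to one side over four centres.

The saddle point and the minima on both sides come from an optimisation at B3LYP-D3(BJ)/def2-SVP in gas phase. Every other level below is a single point on those structures, with nothing reoptimised. What is open: how high is the barrier at the level of the geometry? What does each other level give for it, and how far is each from that reference? And the same two questions for the reaction energy.

Convention for these notes: unless something else is named, an energy here is an electronic energy at B3LYP-D3(BJ)/def2-SVP in the gas phase and a barrier is counted from the separated molecules. My reference for the climb is a 30.8 kcal/mol barrier at B3LYP-D3(BJ)/def2-SVP in the gas phase, in electronic energy, above the separated molecules. Left to right, the step comes out with a -51.4 kcal/mol reaction energy at B3LYP-D3(BJ)/def2-SVP in the gas phase, in electronic energy, between the separate, relaxed molecules of the two sides.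

Order for the rest: B3LYP/6-31G(d), then ωB97X-D/def2-SVP, then ωB97X-D/def2-TZVP. The last two share a functional and differ in basis set.

What does the B3LYP single point make of this saddle point? The calculation has a 39.9 kcal/mol barrier at B3LYP/6-31G(d)//B3LYP-D3(BJ)/def2-SVP in the gas phase, in electronic energy, above the separated molecules. Set against B3LYP-D3(BJ)/def2-SVP, B3LYP/6-31G(d)//B3LYP-D3(BJ)/def2-SVP raises the barrier, counted from the separated molecules, by 9.1 kcal/mol; both barriers are in electronic energy in the gas phase. For the step as a whole, the entry to note is a -45.8 kcal/mol reaction energy at B3LYP/6-31G(d)//B3LYP-D3(BJ)/def2-SVP in the gas phase, in electronic energy, between the separate, relaxed molecules of the two sides.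

Now the change of functional, on the smaller of the two def-type sets named in my order above. The climb comes to a 29.2 kcal/mol barrier at ωB97X-D/def2-SVP//B3LYP-D3(BJ)/def2-SVP in the gas phase, in electronic energy, above the separated molecules. Set against B3LYP-D3(BJ)/def2-SVP, ωB97X-D/def2-SVP//B3LYP-D3(BJ)/def2-SVP lowers the barrier, counted from the separated molecules, by 1.6 kcal/mol; both barriers are in electronic energy in the gas phase. Left to right, the step has a -53.4 kcal/mol reaction energy at ωB97X-D/def2-SVP//B3LYP-D3(BJ)/def2-SVP in the gas phase, in electronic energy, between the separate, relaxed molecules of the two sides.

And with the basis set changed as well, what do the same structures give? The climb there is a 34.6 kcal/mol barrier at ωB97X-D/def2-TZVP//B3LYP-D3(BJ)/def2-SVP in the gas phase, in electronic energy, above the separated molecules. Set against B3LYP-D3(BJ)/def2-SVP, ωB97X-D/def2-TZVP//B3LYP-D3(BJ)/def2-SVP raises the barrier, counted from the separated molecules, by 3.8 kcal/mol; both barriers are in electronic energy in the gas phase. The step as a whole comes out with a -48.5 kcal/mol reaction energy at ωB97X-D/def2-TZVP//B3LYP-D3(BJ)/def2-SVP in the gas phase, in electronic energy, between the separate, relaxed molecules of the two sides.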